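In `[C-:7]#[O+:4].C[NH:5][CH:2]=O>>C[NH:5][C:7](=[O:4])[CH:2]=O`, C2-C7 forms. N5-C7 forms as well. N5-C2 breaks. A class here gathers steps in which the same bonds change; in this step a carbon-carbon bond forms, a carbon-nitrogen bond forms, a carbon-nitrogen bond breaks and a carbon-oxygen triple bond becomes a double bond; its fellow members are steps that start from two molecules, from a public data set, recomputed here. The class takes in which changing bonds share an atom and leaves out all else in a structure; in size the members go up to 10 non-hydrogen atoms.

What are the two molecules? One is carbon monoxide: two atoms joined by a triple bond, with the formal negative charge on C7 and the formal positive charge on O4. The other is a formamide with a methyl group on its nitrogen. Its nitrogen, N5, carries that methyl group and one hydrogen, and its carbon, C2, carries one hydrogen and a doubly bonded oxygen that has no label.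

Where do the new bonds end? Both end at C7, the carbon of the small molecule, which is bonded to O4 alone in the reactant. The other ends of the two new bonds are C2 and N5, the two atoms of the bond that breaks.

What is new in the product? C7 stands between N5 and C2 as an amide carbonyl carbon, doubly bonded to O4, and neither atom bears a formal charge. The new C2-C7 bond joins that carbon to C2, an aldehyde carbon.

What does the saddle point look like? There, three of the four labelled atoms form a ring, and the fourth lies outside it.

Barriers from the separated molecules, in electronic energy, in the gas phase, on geometries optimised at B3LYP-D3(BJ)/def2-SVP.

63.2 kcal/mol at M06-2X/def2-TZVP, 63.8 kcal/mol at ωB97M-V/def2-TZVP: this step's barrier moves by +0.6 kcal/mol between the two. The 68 steps of its class computed alike show +0.5 kcal/mol in the median for that change, eight of ten between -0.4 kcal/mol and +1.3 kcal/mol: this step lies inside that span.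

A small median move, +0.5 kcal/mol: the allowance is what to mind; the barrier at ωB97M-V/def2-TZVP of a next step computed alike is estimated by its barrier at M06-2X/def2-TZVP with the class's median added, give or take 0.9 kcal/mol: of the steps counted, eight of ten or more bear that out. Taken as it is, this step's barrier at M06-2X/def2-TZVP misses the one at ωB97M-V/def2-TZVP by 0.6 kcal/mol; once the median is added the distance is 0.1 kcal/mol (the sum: 63.7 kcal/mol): within the allowance. This step is itself among the 68 steps counted.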